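`C[SiH:5](C)[O:2]/[CH:3]=[CH:7]\[C:1](c1ccccc1F)=[O:6]`

O6-Si5 has to be made and O2-Si5 has to be broken in `C[SiH:5](C)[O:2]/[CH:3]=[CH:7]\[C:1](c1ccccc1F)=[O:6]>>C[SiH:5](C)[O:6]/[C:1](c1ccccc1F)=[CH:7]\[CH:3]=[O:2]`. As drawn, from left to right, this step is a 1,5-shift of a silyl group between the two oxygens of a silyl enol ether of a 1,3-dicarbonyl compound.

How are the reacting atoms joined in the reactant? The silyl group stands on O2, and O2 stands on C3. C3 is double-bonded to C7, and C7 is singly bonded to C1. C1 is a ketone carbon, double-bonded to O6. C3 and C7 each bear one hydrogen, and across the C7-C3 double bond, O2 and C1 are drawn cis.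

What else sits at the reacting atoms? Besides O2, Si5 bears two methyl groups and one hydrogen. C1 bears an ortho-fluorophenyl group, with the fluorine on the ring carbon next to the one attached to C1.

Which bonds change besides the two at silicon? Four bonds of the chain change their order. C3-O2 rises to a double bond, and C1-C7 rises to a double bond. O6-C1 drops to a single bond, and C7-C3 drops to a single bond.

What is new in the product, `C[SiH:5](C)[O:6]/[C:1](=[CH:7]\[CH:3]=[O:2])c1ccccc1F`? Si5 now stands on O6, with its two methyl groups and its hydrogen still in place. C3 is now an aldehyde carbon, with O2 as its oxygen and one hydrogen. C1 now bears O6, the ortho-fluorophenyl group and a double bond to C7, and across that double bond O6 and C3 are drawn cis.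

On geometries from B3LYP-D3(BJ)/def2-SVP throughout: electronic energies in the gas phase, with barriers from the reactant at its lowest located minimum. This step's barrier reads 8.1 kcal/mol at B3LYP/def2-SVP and 7.3 kcal/mol at B3LYP-D3(BJ)/def2-SVP, a move by -0.8 kcal/mol. The 96 steps of its class computed alike show -0.3 kcal/mol in the median for that change, eight of ten between -0.8 kcal/mol and +0.4 kcal/mol: this step lies at the lower edge of that span. A small median move, -0.3 kcal/mol: what counts on a next step of this class computed alike is the allowance, 0.7 kcal/mol around the barrier at B3LYP/def2-SVP with the median added: it held in eight of ten or more of these steps. For this step the sum is 7.8 kcal/mol and the barrier at B3LYP-D3(BJ)/def2-SVP 7.3 kcal/mol: 0.5 kcal/mol apart, within the allowance; without the median added the miss is 0.8 kcal/mol; this step is itself among the 96 steps counted.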